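`C[Si](C)(C)[CH:4]=[N+:2]=[N-:3].FC(F)(F)[C:6]#[CH:1]`

This case opens at the reactant end of the path, where two molecules stand as separate partners and none of the labelled atoms is yet joined across the pair. In the diazo compound, C4 carries a trimethylsilyl group and one hydrogen and is drawn with a double bond to N2. N2 bears a formal positive charge and is drawn with a double bond to N3, which bears a formal negative charge. In the alkyne, C6 carries the trifluoromethyl group and is joined by a triple bond to C1, which carries one hydrogen. The step as drawn runs `C[Si](C)(C)[CH:4]=[N+:2]=[N-:3].FC(F)(F)[C:6]#[CH:1]>>C[Si](C)(C)[C@@H:4]1[N:2]=[N:3][C:6](C(F)(F)F)=[CH:1]1`. As drawn, from left to right, this step is a 1,3-dipolar cycloaddition of a diazo compound to an alkyne.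

Reading the two sides against each other gives the bookkeeping. Two bonds form, C4-C1 and N3-C6. The drawn product holds a ring of five atoms, in the sequence C4, N2, N3, C6, C1. Within that ring, C4-N2 drops to a single bond, and C1 and C6 are left joined by a double bond. The formal charges on N2 and N3 are absent from the drawn product. C4 keeps its trimethylsilyl group and its hydrogen, C6 its trifluoromethyl group, and C1 its hydrogen. What the drawing leaves open is the energy profile between these two ends, and this account stays with what the calculation reports for this single step.

Unless something else is named, an energy here is an electronic energy at B3LYP-D3(BJ)/def2-SVP in the gas phase, and a barrier is counted from the complex of the two partners. Bond orders are Wiberg bond orders in the IAO basis.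

Take the two pairs of atoms that must join, C4 with C1 and N3 with C6: at 1% of the stretch of the path in which the bonds change the electronic energy at B3LYP-D3(BJ)/def2-SVP in the gas phase is 7.4 kcal/mol above the complex of the two partners, with C4-C1 at 2.62 Å (bond order 0.08), N3-C6 at 2.63 Å (0.06).

How high is the barrier? The calculation gives a 13.6 kcal/mol barrier in electronic energy above the complex of the two partners at B3LYP-D3(BJ)/def2-SVP in the gas phase. Beside it stands a 15.3 kcal/mol barrier in electronic energy above the complex of the two partners at ωB97M-V/def2-TZVP//B3LYP-D3(BJ)/def2-SVP in the gas phase.

Where does the transition state lie? The transition state lies at 30% of the stretch of the path in which the bonds change. Judged by how far the bond changes have come, the transition state is early. The path has a single stage.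

Toward the close of the stretch, the bonds to read are again C4-C1 and N3-C6. At 96% of the stretch of the path in which the bonds change the electronic energy at B3LYP-D3(BJ)/def2-SVP in the gas phase is 43.4 kcal/mol below the complex of the two partners, with C4-C1 at 1.50 Å (bond order 1.07), N3-C6 at 1.49 Å (1.07). The point at 96% of that stretch is not the path's end: its energy stands 12.8 kcal/mol above the minimum at the product end of the path. The calculation finds a -56.2 kcal/mol reaction energy in electronic energy between the minima at the two ends of the path at B3LYP-D3(BJ)/def2-SVP in the gas phase.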